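The forecaster could see the drawn structures, the list of bonds that change, the level and the medium; it could see no number of the calculation. The reactant `O=[CH:2][C:3](O)(O)[CH2:7][OH:1]` carries an aldehyde carbon C2 on C3. C3 bears two hydroxyl groups and the methylene carbon C7, and C7 holds the hydroxyl oxygen O1. The products are `O[C:3](O)=[CH2:7]` and `O=[CH:2][OH:1]`. Read off the drawings, C2-O1 forms, C3-C2 breaks, C7-O1 breaks, and C3-C7 rises to a double bond. The reacting atoms O1, C7, C3 and C2 make a ring of four atoms at the transition state.

The forecaster reasoned that a four-membered array of moving atoms would carry a large barrier, since the orbitals could not line up well in it. It reasoned that the two hydroxyl groups on C3 should spread out the positive character building there as C3-C2 lengthens. The forecaster thought that C2 would welcome the lone pair of O1, and that no separation of charge would be needed because O1 keeps its hydrogen. With no catalyst and no proton relay at hand, the barrier was expected to lie above those of typical pericyclic steps with a wider cyclic array and below the cost of a homolytic cleavage. The forecaster assumed that the help from the diol would leave C3-C2 strongly stretched at the saddle point, and that C2-O1 would still be long there. The geometry was expected to look like neither end of the path, and the forecaster judged the transition state to be central.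

The optimised saddle point has a single imaginary frequency of 686i cm-1. Its new bond to oxygen appears as C2-O1 measuring 1.57 Å at the transition state, against C2-O1 measuring 1.33 Å at the product end of the path. The blind forecast of 1.85 Å for C2-O1 at the transition state came out 0.28 Å too long. The carbon-carbon bond that is given up starts as C3-C2 measuring 1.54 Å at the reactant end of the path and is found as C3-C2 measuring 1.76 Å at the transition state. For this distance, the forecast of 2.05 Å for C3-C2 came out 0.29 Å too long. The third bond of the set goes from C7-O1 measuring 1.41 Å at the reactant end of the path to C7-O1 measuring 1.99 Å at the transition state.

How far has each bond come? In what follows, by bond order is meant the Wiberg bond order in the IAO basis, by charge the IAO charge, at B3LYP-D3(BJ)/def2-SVP. By that count C2-O1 stands at 60% of its change in bond order at the transition state, and C7-O1 stands at 64% of its change in bond order. In the same structure C3-C2 stands at 36% of its change in bond order. The bond between the two carbons that stay joined is C3-C7 with a bond order of 1.19. On average the three forming and breaking bonds stand at 53% of their change in bond order, and the calculation assigns a synchronicity of 0.84 at the transition state. As to where the saddle point lies on the path, the blind forecast that the transition state would be central holds: this is a central transition state.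

The energies remain. Here what follows is electronic energy at M06-2X/def2-TZVP on geometries from B3LYP-D3(BJ)/def2-SVP in the gas phase wherever nothing else is named, with each barrier counted from the minimum at the reactant end of the path. The two ends of the path are separated by a reaction energy of -2.2 kcal/mol in electronic energy between the minima at the two ends of the path at M06-2X/def2-TZVP//B3LYP-D3(BJ)/def2-SVP in the gas phase. On the optimisation level itself the climb is a barrier of 59.9 kcal/mol in electronic energy above the minimum at the reactant end of the path at B3LYP-D3(BJ)/def2-SVP in the gas phase. A second single-point treatment yields a barrier of 64.2 kcal/mol in electronic energy above the minimum at the reactant end of the path at ωB97M-V/def2-TZVP//B3LYP-D3(BJ)/def2-SVP in the gas phase. The reference treatment gives a barrier of 66.9 kcal/mol in electronic energy above the minimum at the reactant end of the path at M06-2X/def2-TZVP//B3LYP-D3(BJ)/def2-SVP in the gas phase. The blind forecast of 47.0 kcal/mol for the barrier in electronic energy above the minimum at the reactant end of the path at M06-2X/def2-TZVP//B3LYP-D3(BJ)/def2-SVP in the gas phase came out 19.9 kcal/mol too low.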